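How high is the barrier of `CO[c:8]1[cH:1][cH:9]o[cH:4]1.FC[CH:5]=[O:3]>>CO[C:8]1=[CH:1][C@@H:9]2O[C@H:4]1[O:3][C@H:5]2CF`, and which number does each kind of energy give for it?

The methoxy group sits on C8, the ring carbon next to C4. C4 and C9 are both bonded to the ring oxygen. The fluoromethyl group sits on C5, the aldehyde carbon, and O3 is the carbonyl oxygen on C5. Two bonds form: C9-C5 and C4-O3. C1-C8 rises to a double bond and C5-O3 drops to a single bond. The transition state is exo, and its reacting atoms form a ring of six atoms.

The step drawn here, read from left to right, is a hetero-Diels-Alder reaction of a diene with a heterodienophile.

The forecaster expected a reluctant diene in the furan and a reluctant dienophile in the carbonyl group. It argued that the furan would give up the stabilisation of its ring and fail to recover it in the product. The forecaster reasoned that the methoxy group would help only modestly with O3 bonding to C4. The fluoromethyl group should sharpen C5 somewhat as an acceptor. The forecaster reasoned that a carbon-oxygen double bond would be traded for two single bonds in a bicycle. It expected the reaction to be downhill in electronic energy.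

The setting, unless another is named: electronic energy, ωB97M-V/def2-TZVP//B3LYP-D3(BJ)/def2-SVP, the gas phase, with a barrier measured from the separated molecules.

The calculation finds a barrier of 20.9 kcal/mol at ωB97M-V/def2-TZVP//B3LYP-D3(BJ)/def2-SVP in the gas phase, in electronic energy, above the separated molecules.

The blind forecast of 28.0 kcal/mol for the barrier in electronic energy above the separated molecules at ωB97M-V/def2-TZVP//B3LYP-D3(BJ)/def2-SVP in the gas phase turned out 7.1 kcal/mol too high.

Now the kinds of energy, starting from that bare electronic value. Zero-point energy is the vibrational energy that a molecule keeps even at absolute zero. With this term included, the step has a barrier of 23.1 kcal/mol at ωB97M-V/def2-TZVP//B3LYP-D3(BJ)/def2-SVP in the gas phase, in electronic energy with zero-point energy, above the separated molecules. Enthalpy comes next, with a barrier of 22.1 kcal/mol at ωB97M-V/def2-TZVP//B3LYP-D3(BJ)/def2-SVP in the gas phase, in enthalpy, above the separated molecules. The harmonic treatment of free energy gives a barrier of 36.4 kcal/mol at ωB97M-V/def2-TZVP//B3LYP-D3(BJ)/def2-SVP in the gas phase, in free energy (harmonic, 1 atm), above the separated molecules. The treatment of the low modes is the next choice, and it leads to a barrier of 36.7 kcal/mol at ωB97M-V/def2-TZVP//B3LYP-D3(BJ)/def2-SVP in the gas phase, in free energy (low modes after Grimme, 1 atm), above the separated molecules. Changing the standard state brings a barrier of 34.5 kcal/mol at ωB97M-V/def2-TZVP//B3LYP-D3(BJ)/def2-SVP in the gas phase, in free energy (harmonic, 1 M), above the separated molecules. The same change with the Grimme treatment brings a barrier of 34.8 kcal/mol at ωB97M-V/def2-TZVP//B3LYP-D3(BJ)/def2-SVP in the gas phase, in free energy (low modes after Grimme, 1 M), above the separated molecules.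

Last comes where the step leads. The path closes with a reaction energy of 1.1 kcal/mol at ωB97M-V/def2-TZVP//B3LYP-D3(BJ)/def2-SVP in the gas phase, in electronic energy, between the minima at the two ends of the path. The path also has a reaction energy of 6.8 kcal/mol at B3LYP-D3(BJ)/def2-SVP in the gas phase, in electronic energy, between the minima at the two ends of the path. The step ends with a reaction energy of -7.5 kcal/mol at ωB97M-V/def2-TZVP//B3LYP-D3(BJ)/def2-SVP in the gas phase, in electronic energy, between the separate, relaxed molecules of the two sides.

The blind forecast of -6.0 kcal/mol for the reaction energy in electronic energy between the separate, relaxed molecules of the two sides at ωB97M-V/def2-TZVP//B3LYP-D3(BJ)/def2-SVP in the gas phase turned out 1.5 kcal/mol too high, which counts as a hit.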